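`Cl[C:2]#[N+:7][O-:8].COc1ccc(C[C:9]#[CH:4])cc1>>COc1ccc(C[c:9]2[c:2](Cl)[n:7][o:8][cH:4]2)cc1`

`[CH:2]#[N+:7][O-:8].COc1ccc(C[C:9]#[CH:4])cc1>>COc1ccc(C[c:9]2[cH:2][n:7][o:8][cH:4]2)cc1`

One class holds both reactions shown: taken from left to right as drawn, either one is a 1,3-dipolar cycloaddition of a nitrile oxide to an alkyne.

Both reactions have the same alkyne on the left-hand side: its terminal carbon C4 carries a hydrogen, and its inner carbon C9 carries a methylene group that links it to a para-methoxyphenyl ring. Beside the alkyne stands a nitrile oxide, a chain of C2, N7 and O8, with a triple bond between C2 and N7, a formal positive charge on N7 and a formal negative charge on O8. The right-hand side of each reaction is one molecule, in which these five atoms make up a ring, running from C2 through N7, O8, C4 and C9 and back to C2. Two bonds are new on that side, the same two in both members: C2-C9 forms between the nitrile oxide carbon and the inner alkyne carbon, and O8-C4 forms between the oxygen and the terminal alkyne carbon. Gone from the right-hand side are the triple bonds between C2 and N7 and between C9 and C4, those atom pairs being joined by ring bonds there, and the formal charges on N7 and O8. One group is changed: the chloro member has a chlorine atom where the hydrogen member has a hydrogen atom. This group sits on C2 on both sides, and so directly on an atom whose bonds change: on the left on the carbon of the nitrile oxide, on the right on the ring carbon between N7 and C9.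

A reaction energy is, for both members, the difference between the separate, relaxed molecules of the two sides, left-hand side subtracted from right-hand side; reaction energies are ranked with their signs, the more negative being the lower, and not ranked at 1.0 kcal/mol or less apart; neither the level nor the medium changes: each number is a reaction energy at B3LYP-D3(BJ)/def2-SVP in the gas phase; structures are not part of the comparison: reactants and products are those of B3LYP-D3(BJ)/def2-SVP, and so are the harmonic frequencies; free energy is meant at 298.15 K, with each molecule as an ideal gas at 1 atm; where two molecules become one, the free motion of two is traded for vibration in one, and the entropy so lost puts the reaction energy in free energy above the electronic one.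

The chloro member's reaction energy in electronic energy amounts to -91.9 kcal/mol, the hydrogen member's to -81.3 kcal/mol: the chloro member is lower in reaction energy by 10.6 kcal/mol.

The reaction energies in free energy are -72.3 kcal/mol (the chloro member) and -63.5 kcal/mol (the hydrogen member); the two differ by 8.8 kcal/mol, with the chloro member the lower.

Run the hydrogen member's reaction forwards and the chloro member's backwards, on paper: the energy of that exchange is the hydrogen member's reaction energy less the chloro member's.

The step from electronic energy to free energy changes the reaction energy of the chloro member by +19.6 kcal/mol and that of the hydrogen member by +17.8 kcal/mol; the difference was +10.6 kcal/mol and becomes +8.8 kcal/mol: a change of 1.8 kcal/mol.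

The count for this class covers 101 pairs built from 82 reactions: a reaction energy shifts by 17.8 kcal/mol in the median, a difference by 0.8 kcal/mol (sizes only); eight in ten differences change by 1.6 kcal/mol at most; a lower member can be named in electronic energy in 61 pairs: in free energy the same member is lower in 52, the other in none, and the call is too close in 9; this pair is part of that count.

Given a further pair from this class, carry the difference in electronic energy over unchanged; eight times out of ten the difference in free energy lies within 1.6 kcal/mol of that; the ranking is kept in 52 of 61 ranked pairs; for a single reaction energy the median shift is 17.8 kcal/mol, two times the difference's 0.8 kcal/mol or more; the 1.6 kcal/mol reflects how the differences scatter, not how accurate the harmonic treatment is.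

This pair: a change of 1.8 kcal/mol in the difference, outside the 1.6 kcal/mol that covers eight pairs in ten; the ranking is the same both times: the chloro member lies lower in electronic energy and in free energy.

How often such an estimate holds was counted on some computed cases of the class; for further cases it may hold less often.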